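Two dienes meet one dienophile, `O=C/[CH:7]=[CH:2]/Cl`, whose C7 bears the aldehyde group and whose C2 bears the chlorine. The dienes differ in one group: `[CH2:6]=[CH:8][C:1](=[CH2:9])OC` carries a methoxy group on C1, and `[CH2:6]=[CH:8][C:1](=[CH2:9])C` carries a methyl group on the same atom. Everything else in the two pairs of reactants is the same as drawn. In each reaction C6-C7 and C9-C2 form. C7-C2 drops to a single bond while C8-C1 rises to a double bond, and C6-C8 and C1-C9 drop to single bonds. A ring of six atoms closes, giving `CO[C:1]1=[CH:8][CH2:6][C@@H:7](C=O)[C@H:2](Cl)[CH2:9]1` for the methoxy member and `C[C:1]1=[CH:8][CH2:6][C@@H:7](C=O)[C@H:2](Cl)[CH2:9]1` for the methyl member. C1 is the end of neither forming bond; it stands next to C9, and C8 lies between it and C6.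

From the structures the forecaster reasoned that a methoxy group on C1 would donate strongly into the diene. It reasoned that the largest orbital coefficient would lie on the remote end C6 and that this end would meet the aldehyde-bearing C7 in a matched pairing, but it mistook the ends: the diene's largest HOMO coefficient lies on C9, whose match is C2, the electrophilic carbon β to the aldehyde. It expected the methyl group to donate only weakly and its diene to be less activated. The forecaster concluded that the methoxy member would have the lower barrier by a margin typical of a strong donor replacing a weak one.

The level is ωB97M-V/def2-TZVP//B3LYP-D3(BJ)/def2-SVP in the gas phase and the energies are given in electronic energy, unless something else is named; a barrier is counted from the separated molecules. On the order of the two barriers, the blind forecast that the methoxy member would have the lower barrier holds: the barrier in electronic energy above the separated molecules at ωB97M-V/def2-TZVP//B3LYP-D3(BJ)/def2-SVP in the gas phase for the methyl member, 17.1 kcal/mol, is higher than that for the methoxy member, 15.7 kcal/mol. The blind forecast of 3.0 kcal/mol for the gap by which the methoxy member would lie below the other, both barriers taken in electronic energy above the separated molecules at ωB97M-V/def2-TZVP//B3LYP-D3(BJ)/def2-SVP in the gas phase, came out 1.6 kcal/mol too large, which counts as a hit. In the calculation, the barrier in electronic energy above the separated molecules at ωB97M-V/def2-TZVP//B3LYP-D3(BJ)/def2-SVP in the gas phase of the methoxy member lies 1.4 kcal/mol below that of the methyl member.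

For the bonds and charges at the two transition states, the bond orders are of Wiberg's kind, in the IAO basis and the charges are IAO charges, at B3LYP-D3(BJ)/def2-SVP. C9 is the atom beside the varied group, and C9-C2 is the bond to take up next. The two members are about the same in the share of its change in bond order that C9-C2 has made, the charge on C6 and the charge on C2, all at the transition state. The other forming bond is C6-C7. The share of its change in bond order that C6-C7 has made at the transition state of the methyl member, 21%, is larger than that at the transition state of the methoxy member, 12%. Comparing the two forming bonds within each member, C9-C2 is further along than C6-C7 at the transition state of the methoxy member, and at the transition state of the methyl member, C9-C2 is further along than C6-C7. The charges on two reacting atoms remain to be compared. The charge on C9 at the transition state of the methyl member, -0.26 e, is more positive than that at the transition state of the methoxy member, -0.29 e, and the charge on C7 at the transition state of the methoxy member, -0.25 e, is more negative than that at the transition state of the methyl member, -0.21 e. As for the place on the path, the transition state is early in both members. Turning to the products, the reaction energy in electronic energy between the separate, relaxed molecules of the two sides at ωB97M-V/def2-TZVP//B3LYP-D3(BJ)/def2-SVP in the gas phase for the methyl member, -48.1 kcal/mol, is lower than that for the methoxy member, -46.4 kcal/mol. A last pair of barriers completes the comparison: the barrier in electronic energy above the separated molecules at B3LYP-D3(BJ)/def2-SVP in the gas phase for the methoxy member, 7.2 kcal/mol, is lower than that for the methyl member, 9.6 kcal/mol.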